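Every bond stays in place on both sides of this step, and one drawing serves for start and end: `[C@@H]1([C@@H](OC=C2C(=O)OCC=C12)[O:2][C@@H:8]1[O:6][C@@H:10]([C@H:3]([C@H:9]([OH:5])[C@H:11]1[OH:1])[OH:4])[CH2:7]SC)C=C`

On the board we trace the ring C8-C11-C9-C3-C10-O6, with O6 joining C10 back to C8. What happens here is a tetrahydropyran ring moving out of its chair. We mark what hangs from it: O2 leads out to a fused bicyclic unit bearing a vinyl group and a lactone, O1, O5 and O4 are hydroxyls, and C7 carries a methyl sulfide. O2 on C8 is equatorial, O1 on C11 is equatorial, O5 on C9 is equatorial, O4 on C3 is equatorial and C7 on C10 is equatorial in the starting chair. We keep the computed numbers in a covered box at the side of the board. Both energies and geometries were taken from a neural network potential, OrbMol v2.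

The forecaster, given only the drawing and the motion, saw nothing strained at the start to push the ring out. Leaving the chair meant bringing a run of torsions toward eclipsing, and O6 seemed to make that slightly cheaper than in cyclohexane. Against this stood the chain of weak hydrogen bonds among the hydroxyls, which would be partly strained at the barrier. The acetal at C8 looked like a minor term, and the flexible groups beyond O2 and at C7 could simply swing away. The forecaster therefore settled on a barrier similar to or slightly above that of the parent carbocycle.

Now we uncover the box. A chair stands at the start and a boat-like form at the end. The potential aims to copy ωB97M-V with def2-TZVPD. We follow the ring along the path: the ring's puckering amplitude moves from 0.57 Å through 0.54 Å at the top to 0.71 Å. Barriers start from the first minimum, as gas-phase electronic energy. We read off a barrier of 4.5 kcal/mol. The path began from one starting conformer. The end minus the start is 0.4 kcal/mol, too little to call one the lower. The step stops before the other chair, which was not computed. We set the forecast beside these entries: for the barrier the forecast stood at 11.0 kcal/mol, 6.5 kcal/mol too high.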